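How far apart do two kinds of calculation place the barrier of the step `C[C:7](=O)[C:6](=O)[C:2](C)=[CH2:9]>>C[C:7](=O)[CH2:9][C:2](C)=[C:6]=O`, where does this step stand in its class, and what is to be allowed for on a next step of that class? In the reactant `[CH2:9]=[C:2](C)[C:6](=O)[C:7](C)=O`, two carbonyl groups stand on adjacent carbons, C7 and C6. C7 bears a methyl group beside its oxygen and is the carbon of an acetyl group. C6 bears its oxygen and is also joined to C2, an alkene carbon with a methyl group of its own. C2 is doubly bonded to C9, a terminal methylene carbon with two hydrogens. The steps of its class are taken from two public data sets and computed anew: those in which the same pattern of bonds between the same elements forms, breaks and changes in order. Each of the four reacting atoms, C7, C6, C2 and C9, is carbon. The hydrogens, the two methyl groups and the two oxygens stay on the carbons they are drawn on. C6-C7 breaks, and the acetyl group leaves C6. C7-C9 forms, and the acetyl group now stands on the former methylene end. C6-C2 rises to a double bond, and C2-C9 drops to a single bond. At the saddle point the reacting atoms form a ring of four atoms. The product `C[C:7](=O)[CH2:9][C:2](C)=[C:6]=O` is a ketene: C6 now bears only its oxygen and C2, with a double bond to each, and C2 bears its methyl group and the methylene link to the acetyl carbon. On geometries from B3LYP-D3(BJ)/def2-SVP throughout: electronic energies in the gas phase, with barriers from the minimum at the reactant end of the path. 69.5 kcal/mol at M06-2X/def2-TZVP, 70.6 kcal/mol at ωB97M-V/def2-TZVP: this step's barrier moves by +1.1 kcal/mol between the two. Of its class 808 steps are computed alike: for them that move has a median of +0.4 kcal/mol, and eight of ten lie between -1.1 kcal/mol and +2.2 kcal/mol: this step lies inside that span. A small median move, +0.4 kcal/mol: what counts on a next step of this class computed alike is the allowance, 1.8 kcal/mol around the barrier at M06-2X/def2-TZVP with the median added: it held in eight of ten or more of these steps. This step's own sum, 69.9 kcal/mol, misses its barrier at ωB97M-V/def2-TZVP by 0.7 kcal/mol: within the allowance; taken as it is, the barrier at M06-2X/def2-TZVP misses that at ωB97M-V/def2-TZVP by 1.1 kcal/mol; this step is one of the 808 steps counted.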